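Two molecules meet here. In the nitrile oxide `Clc1cccc([C:1]#[N+:4][O-:3])c1` the carbon C1 carries a chlorophenyl ring and a triple bond to N4, and N4 carries the oxygen O3. N4 bears a formal positive charge and O3 a formal negative one. In the alkene `C[C:6](C)=[CH2:7]` the carbon C6 carries two methyl groups and is double-bonded to C7, a bare methylene end. Each partner thus has two unlike ends: a ring-bearing carbon and an oxygen with no substituent on one side, a carbon with two methyl groups and a carbon with none on the other.

Which atoms can pair up? Each end of the nitrile oxide must find an end of the alkene, and there are two ways of doing this. One way joins C1 to C6 and O3 to C7: this is the substituted carbon at carbon path, `Clc1cccc([C:1]#[N+:4][O-:3])c1.C[C:6](C)=[CH2:7]>>C[C:6]1(C)[C:1](c2cccc(Cl)c2)=[N:4][O:3][CH2:7]1`. The other way joins C1 to C7 and O3 to C6: this is the substituted carbon at oxygen path, `Clc1cccc([C:1]#[N+:4][O-:3])c1.C[C:6](C)=[CH2:7]>>C[C:6]1(C)[O:3][N:4]=[C:1](c2cccc(Cl)c2)[CH2:7]1`. In each case two new bonds form and a five-membered ring closes. C6-C7 drops to a single bond, and C1-N4 drops from a triple to a double bond.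

What would the structures alone lead one to expect? The forecaster reasoned that joining C1 to C6 would bring the aryl ring against both methyl groups. It reasoned that this contact would cost energy. The small oxygen O3 should reach C6 on the other path with the aryl ring kept away from the methyl groups. The forecaster argued that the methyl groups would polarise the alkene and that C7 would become the nucleophilic end, a good partner for an electrophilic C1. The forecaster expected that the substituted carbon at oxygen path would have the lower barrier. It also guessed a size for the gap.

Energies now enter, and the level is ωB97M-V/def2-TZVP//B3LYP-D3(BJ)/def2-SVP in the gas phase and the energies are given in electronic energy, unless something else is named; a barrier is counted from the separated molecules.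

Turning to the two barriers, the blind forecast that the substituted carbon at oxygen path would have the lower barrier holds: the barrier in electronic energy above the separated molecules at ωB97M-V/def2-TZVP//B3LYP-D3(BJ)/def2-SVP in the gas phase on the substituted carbon at oxygen path, 12.7 kcal/mol, is lower than that on the substituted carbon at carbon path, 17.2 kcal/mol. The blind forecast of 5.0 kcal/mol for the gap by which the substituted carbon at oxygen path would lie below the other, both barriers taken in electronic energy above the separated molecules at ωB97M-V/def2-TZVP//B3LYP-D3(BJ)/def2-SVP in the gas phase, came out 0.5 kcal/mol too large, which counts as a hit.

How far apart are the reacting atoms at the two saddle points? On each path they form a ring of five atoms. For the pairing of C1 with C6, the optimised structure has lengths of 2.23 Å for C1-C6 and 2.23 Å for O3-C7 at the transition state of the substituted carbon at carbon path. For the pairing of C1 with C7, the geometry comes to lengths of 2.24 Å for C1-C7 and 2.44 Å for O3-C6 at the transition state of the substituted carbon at oxygen path.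

What do the two barriers come to when set against each other? Side by side, the barrier in electronic energy above the separated molecules at ωB97M-V/def2-TZVP//B3LYP-D3(BJ)/def2-SVP in the gas phase of the substituted carbon at carbon path lies 4.5 kcal/mol above that of the substituted carbon at oxygen path. In the calculation, the substituted carbon at oxygen path is favoured over the substituted carbon at carbon path, of the paths computed.

Where do the two saddle points stand along their paths, and how is charge spread over them? Throughout, bond orders are Wiberg bond orders in the IAO basis and charges are IAO charges, at B3LYP-D3(BJ)/def2-SVP. As for the position along the path, the transition state is early in both paths. At the ring-bearing carbon, the charge on C1 at the transition state of the substituted carbon at carbon path, 0.00 e, is more negative than that at the transition state of the substituted carbon at oxygen path, 0.03 e. At the oxygen, the charge on O3 at the transition state of the substituted carbon at carbon path, -0.30 e, is more positive than that at the transition state of the substituted carbon at oxygen path, -0.33 e. The alkene ends carry a charge of 0.01 e on C6 at the transition state of the substituted carbon at carbon path and a charge of -0.25 e on C7. Their counterparts on the other path come to a charge of 0.08 e on C6 at the transition state of the substituted carbon at oxygen path and a charge of -0.33 e on C7.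

What lies past the saddle points? The two rings are `CC1(C)CON=C1c1cccc(Cl)c1` and `CC1(C)CC(c2cccc(Cl)c2)=NO1`, and for this pair the reaction energy in electronic energy between the separate, relaxed molecules of the two sides at ωB97M-V/def2-TZVP//B3LYP-D3(BJ)/def2-SVP in the gas phase on the substituted carbon at carbon path, -46.6 kcal/mol, is higher than that on the substituted carbon at oxygen path, -53.3 kcal/mol.

One question remains: what do the energies of the geometry calculation itself give? For these, the barrier in electronic energy above the separated molecules at B3LYP-D3(BJ)/def2-SVP in the gas phase on the substituted carbon at carbon path, 13.2 kcal/mol, is higher than that on the substituted carbon at oxygen path, 7.7 kcal/mol.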